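The reactant `C=N/C(O)=C/N` is a chain of four reacting atoms. With labels it is written `N/[CH:9]=[C:3](\O)[N:4]=[CH2:7]`. C9 is a carbon that bears an amino group and one hydrogen. Its neighbour C3 carries a hydroxyl group and is joined to the nitrogen N4. N4 in turn is doubly bonded to C7, a methylene end with nothing but two hydrogens on it.

What has to happen to reach `N[CH:9]1[CH2:7][N:4]=[C:3]1O`? The two ends of the chain are joined. C9-C7 forms, and a ring of four atoms is drawn in the product. C3-C9 drops to a single bond. C3-N4 rises to a double bond. C7-N4 drops to a single bond. No bond breaks.

What would one expect from the structures alone? The forecaster reasoned that a single new bond joining the ends of a conjugated chain should close in one motion, so that the path would run in one stage with no intermediate. It thought that the amino group would push electron density toward C9 (a mistake, since that group enriches the far carbon of the double bond, C3, rather than its own) and that the methylene carbon would be the electron-poor end, which on that view should ease the closure somewhat. The forecaster argued that closing so small a ring would cost the chain its delocalisation and would demand a twist of both ends, so that the barrier should be high. The forecaster judged the product to lie above the reactant, and it concluded that the transition state would be late.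

Two conventions are needed for the walk along the path. For the energies, barriers are counted from the minimum at the reactant end of the path; unless something else is named they are given in electronic energy, in the gas phase, at B3LYP-D3(BJ)/def2-SVP. For the bonds, bond orders are Wiberg bond orders in the IAO basis.

Where do the two chain ends stand at the start of the stretch? The thing to look at is the gap between C9 and C7: 1% into the stretch of the path in which the bonds change, the electronic energy at B3LYP-D3(BJ)/def2-SVP in the gas phase stands at 14.6 kcal/mol above the minimum at the reactant end of the path; C9-C7 is 2.55 Å long (bond order 0.15).

What comes next is the middle of the stretch, where the same gap is the quantity to watch: 50% into that stretch the energy stands at 29.1 kcal/mol; C9-C7 is 2.13 Å long (bond order 0.56).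

Where on this stretch does the top lie? In the calculation the transition state comes at 45% of the stretch of the path in which the bonds change. As to its position, the blind forecast that the transition state would be late does not hold: judged by how far the bond changes have come, the transition state is central.

Does the path show any pause on the way? The forecast that the path would run in one stage holds: along the path the bonds change in one stage.

How high is the top? The path's own summit corresponds to a barrier in electronic energy above the minimum at the reactant end of the path at B3LYP-D3(BJ)/def2-SVP in the gas phase that comes to 29.3 kcal/mol. A single-point energy on the same geometries yields a barrier in electronic energy above the minimum at the reactant end of the path at ωB97M-V/def2-TZVP//B3LYP-D3(BJ)/def2-SVP in the gas phase that comes to 28.0 kcal/mol. On the height, the blind forecast of 39.0 kcal/mol for the barrier in electronic energy above the minimum at the reactant end of the path at B3LYP-D3(BJ)/def2-SVP in the gas phase was 9.7 kcal/mol too high.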